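On the board we have a cyclopentadiene that carries a phenyl group on one end of its diene, and beside it formaldehyde. The whole step as drawn is `c1ccc([C:5]2=[CH:4][CH:8]=[CH:1]C2)cc1.[CH2:3]=[O:9]>>c1ccc([C@@:5]23C[C@@H:1]([CH:8]=[CH:4]2)[O:9][CH2:3]3)cc1`. Two bonds form, C5-C3 and C1-O9, and a bicyclic ether with one oxygen bridge results. For the starting point of the path, where the path begins, the two partners lie side by side in one complex.

Reactant end of the path, transition state, product end: in that order, the labelled atoms' IAO charges, at B3LYP-D3(BJ)/def2-SVP, in e: C5 0.00, 0.00, 0.01; C4 -0.16, -0.10, -0.14; C8 -0.16, -0.17, -0.17; C1 -0.13, 0.02, 0.09; C3 0.15, 0.02, -0.04; O9 -0.36, -0.45, -0.41.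

C3 is the carbonyl carbon of formaldehyde, with two hydrogens and O9 as its neighbours, and on the way to the transition state C3 has become more negative by 0.13 e: the largest such shift among the labelled atoms. C1 is the unsubstituted end of the diene, next to the ring methylene group, the carbon that meets the oxygen. In our computed charges the largest shift toward positive charge among the labelled atoms on the way to the transition state is C1's: 0.15 e. Signs left aside, there is less charge on the labelled atoms at the transition state than at the reactant end of the path or at the product end.

Once more in the order reactant end of the path, transition state, product end, the bonds that change have these Wiberg orders (IAO basis, at B3LYP-D3(BJ)/def2-SVP): C5-C3 0.02, 0.50, 0.93; C1-O9 0.00, 0.38, 0.91; C4-C8 1.15, 1.50, 1.90; C5-C4 1.66, 1.27, 0.99; C8-C1 1.79, 1.36, 1.00; C3-O9 1.96, 1.40, 0.97.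

C5 is the ring carbon that holds the phenyl group, and its new partner is the formaldehyde carbon. In the mode that belongs to the single imaginary frequency of 553i cm-1 at the transition state, C5-C3 has the largest share of the stretching of the two forming bonds: 64%. At C3 and at C1 two of the changing bonds meet at one atom. Added up over the changing bonds that end at one atom, the Wiberg orders at the reactant end of the path, at the transition state and at the product end come to: C3 (C5-C3 and C3-O9): 1.98, 1.90, 1.90, the same within 0.10 at all three; C1 (C1-O9 and C8-C1): 1.79, 1.74, 1.91, at the transition state neither lowest nor highest by as much as 0.10.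

For the diene and the aldehyde to reach the transition state, the calculation gives a 16.8 kcal/mol barrier in electronic energy above the separated molecules at ωB97M-V/def2-TZVP//B3LYP-D3(BJ)/def2-SVP in the gas phase.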